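`c1cc(/[N:6]=[CH:9]/[C:2]2=[C:3]([CH3:8])CCC2)ccn1`

What does the group on N6 do to the barrier and the transition state of the hydrogen shift from C8 to N6, when a 4-pyridyl group takes the place of a cyclobutyl group?

Both reactions keep one frame. Each reactant carries a five-membered carbon ring with one double bond in it. In that frame C3 bears the methyl carbon C8, C2 bears C9, and C9 is doubly bonded to N6. The one thing that differs is the group on N6. The 4-pyridyl group is a six-membered ring holding one nitrogen, the cyclobutyl group a four-membered carbon ring. With the 4-pyridyl group the step is drawn as `c1cc(/[N:6]=[CH:9]/[C:2]2=[C:3]([CH3:8])CCC2)ccn1>>c1cc([NH:6]/[CH:9]=[C:2]2/CCC[C:3]2=[CH2:8])ccn1`, and with the cyclobutyl group as `C1CC(/[N:6]=[CH:9]/[C:2]2=[C:3]([CH3:8])CCC2)C1>>C1CC([NH:6]/[CH:9]=[C:2]2/CCC[C:3]2=[CH2:8])C1`.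

In both, H8 moves from C8 to N6: H8-C8 breaks and H8-N6 forms. C8-C3 rises to a double bond and C2-C9 rises to a double bond, while C3-C2 drops to a single bond and C9-N6 drops to a single bond. The varied group sits directly on an atom that gains a bond.

Two things are open. What does the exchange do to the barrier? And at the transition state, how far have the two bonds to H8 come, what charge sits on N6, and where does the step end?

Energies are given in electronic energy at ωB97M-V/def2-TZVP//B3LYP-D3(BJ)/def2-SVP in the gas phase and a barrier is counted from the reactant at its lowest located minimum, unless something else is named. For the barrier itself, from the cyclobutyl member to the 4-pyridyl member the barrier in electronic energy above the reactant at its lowest located minimum at ωB97M-V/def2-TZVP//B3LYP-D3(BJ)/def2-SVP in the gas phase goes down by 4.2 kcal/mol, from 33.7 kcal/mol to 29.5 kcal/mol.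

Now to the two transition states, one for each member. Charges are IAO charges and bond orders are Wiberg bond orders in the IAO basis, at B3LYP-D3(BJ)/def2-SVP. The group stands on N6. The bond to ask about next is H8-N6, the one that ends on that atom, and then H8-C8, the one that H8 leaves. How far has each come, and what charge do H8 and C8 carry? The two members are about the same in the share of its change in bond order that H8-N6 has made, the share of its change in bond order that H8-C8 has made, the charge on H8 and the charge on C8, all at the transition state. Within the cyclobutyl member, H8-C8 and H8-N6 are about equally far along at the transition state of the cyclobutyl member. As for the place of the saddle point on the path, the transition state is central in both members.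

N6 itself carries the varied group, and the calculation gives a charge of -0.25 e on N6 at the transition state of the 4-pyridyl member beside a charge of -0.27 e on N6 at the transition state of the cyclobutyl member.

Each product has the former H8 on N6, with double bonds at C8-C3 and C2-C9. For the end of the step, the reaction energy in electronic energy between the reactant and the product, each at its lowest located minimum at ωB97M-V/def2-TZVP//B3LYP-D3(BJ)/def2-SVP in the gas phase for the cyclobutyl member, 7.9 kcal/mol, is higher than that for the 4-pyridyl member, 2.6 kcal/mol.

A second pair of barriers stands beside the first: the barrier in electronic energy above the reactant at its lowest located minimum at B3LYP-D3(BJ)/def2-SVP in the gas phase for the cyclobutyl member, 29.4 kcal/mol, is higher than that for the 4-pyridyl member, 25.5 kcal/mol.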